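Start with what the drawing of `C[C@@H:7](CC#N)[C:3](=O)[CH:8]=[N+:2]=[N-:9]` tells a synthetic chemist. C3 is a ketone carbon, and both of its neighbours matter here. On one side sits C8, which carries one hydrogen and the diazo group: N2 is bonded to C8, and N9 is the end atom. N2 has the formal plus charge and N9 the formal minus. On the other side sits C7, a stereocentre with a methyl group, a hydrogen and a cyanomethyl arm.

Now look at the other end of the arrow, `C[C@H:7]([CH:8]=[C:3]=O)CC#N` and `[N:2]#[N:9]`. In the reactant C7 is bonded to C3, and in the product it is bonded to C8. So C7-C8 forms and C7-C3 breaks. C8-N2 breaks as well, so N2 and N9 leave as a molecule of their own, with N2-N9 rising to a triple bond. C3 keeps its oxygen, C3-C8 rises to a double bond, and the organic product is a ketene. The methyl group and the cyanomethyl arm stay on C7 throughout.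

Anyone planning to use this compound has a few plain questions. How high is the barrier to this change? Where along the path does the transition state lie? And does the nitrogen go on its own, or does the shift of C7 travel with it: do the bonds change together or one after the other?

Two conventions are needed for what comes next. Here, energies are given in electronic energy at B3LYP-D3(BJ)/def2-SVP in the gas phase, unless something else is named, and a barrier is counted from the minimum at the reactant end of the path. Also, by bond order is meant the Wiberg bond order in the IAO basis.

Go to the top of the path and look at the three bonds around C7 and C8. 39% into the stretch of the path in which the bonds change, the electronic energy at B3LYP-D3(BJ)/def2-SVP in the gas phase stands at 42.8 kcal/mol above the minimum at the reactant end of the path; C7-C8 is 2.23 Å long (bond order 0.18), C7-C3 is 1.61 Å long (0.77), C8-N2 is 2.20 Å long (0.21).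

For the whole step the calculation has a barrier of 42.8 kcal/mol in electronic energy above the minimum at the reactant end of the path at B3LYP-D3(BJ)/def2-SVP in the gas phase. Right beside it stands a barrier of 33.0 kcal/mol in electronic energy above the minimum at the reactant end of the path at ωB97M-V/def2-TZVP//B3LYP-D3(BJ)/def2-SVP in the gas phase.

Where does this put the top of the path? The transition state lies at 39% of the stretch of the path in which the bonds change, and judged by how far the bond changes have come, the transition state is central.

Next comes the question of sequence, and the shape of the path is the place to begin. The path runs in one stage. Each of the three bonds can then be followed on its own. C8-N2 reaches half of its change at 17% of the stretch of the path in which the bonds change; C7-C3 reaches half of its change at 60% of that stretch; C7-C8 reaches half of its change at 64% of that stretch. Set against the bond to nitrogen, each of the two bonds at C7 can be placed. Along the path C7-C8 lags behind C8-N2, and along the path C7-C3 lags behind C8-N2.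

To close, follow the path on to the product end and read the same three bonds once more. 100% into the stretch of the path in which the bonds change, the electronic energy at B3LYP-D3(BJ)/def2-SVP in the gas phase stands at 5.2 kcal/mol below the minimum at the reactant end of the path; C7-C8 is 1.58 Å long (bond order 0.90), C7-C3 is 2.17 Å long (0.08), C8-N2 is 2.96 Å long (0.00).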